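The reactant `FC(F)(F)c1cccc([CH2:4][C:6](=[O:8])[N-:9][Cl:1])c1` carries a chlorine atom, Cl1, on a nitrogen atom, N9, that bears a formal negative charge. N9 is bonded to the carbonyl carbon C6, and C6 bears the oxygen O8. On its other side C6 is bonded to the methylene carbon C4, which joins the carbonyl unit to a benzene ring. That ring carries a trifluoromethyl group meta to the methylene carbon. The whole change, as drawn, is `FC(F)(F)c1cccc([CH2:4][C:6](=[O:8])[N-:9][Cl:1])c1>>FC(F)(F)c1cccc([CH2:4][N:9]=[C:6]=[O:8])c1.[Cl-:1]`. Comparing the two sides, C4-N9 forms, C4-C6 breaks and N9-Cl1 breaks, all in the same step, and the chlorine departs as an ion. The two sides also show C6-N9 gaining double-bond character.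

As drawn, from left to right, this step is a Hofmann rearrangement of an N-haloamide anion to an isocyanate and a halide ion.

The forecaster pictured one concerted shift of C4 from C6 to N9 as the chloride leaves. The forecaster reasoned that the benzene ring should ease this shift by stabilising the partial positive charge on the migrating carbon. The forecaster thought that the meta trifluoromethyl group would dampen this help only somewhat. The forecaster argued that breaking two bonds in one motion should still cost energy. The forecaster judged that the polar medium should ease the passage slightly as well. For the overall change, the forecaster expected a strong release of energy: a very stable isocyanate would form, a weak nitrogen-chlorine bond would be lost and the freed chloride would be solvated.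

The first question is how high the saddle point stands. Energies are given in electronic energy at ωB97M-V/def2-TZVP//B3LYP-D3(BJ)/ma-def2-SVP (with p functions on hydrogen) in a conductor-like polarizable continuum model of water, unless something else is named, and a barrier is counted from the reactant at its lowest located minimum; the geometries were optimised in that medium too. The calculation gives a 22.0 kcal/mol barrier in electronic energy above the reactant at its lowest located minimum at ωB97M-V/def2-TZVP//B3LYP-D3(BJ)/ma-def2-SVP (with p functions on hydrogen) in a conductor-like polarizable continuum model of water. On the height of the saddle point, the blind forecast of 21.0 kcal/mol for the barrier in electronic energy above the reactant at its lowest located minimum at ωB97M-V/def2-TZVP//B3LYP-D3(BJ)/ma-def2-SVP (with p functions on hydrogen) in a conductor-like polarizable continuum model of water came out 1.0 kcal/mol too low, which counts as a hit.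

The zero of that count is a choice. A second starting point stands beside it, and from there the count comes to a 22.0 kcal/mol barrier in electronic energy above the minimum at the reactant end of the path at ωB97M-V/def2-TZVP//B3LYP-D3(BJ)/ma-def2-SVP (with p functions on hydrogen) in a conductor-like polarizable continuum model of water.

The other variation concerns the level of theory, with the structures left as they are. The barrier in electronic energy above the reactant at its lowest located minimum in a conductor-like polarizable continuum model of water, always with the saddle point and the minima on both sides as optimised at B3LYP-D3(BJ)/ma-def2-SVP (with p functions on hydrogen), comes to 14.5 kcal/mol at B3LYP-D3(BJ)/ma-def2-SVP (with p functions on hydrogen), 22.1 kcal/mol at M06-2X/def2-TZVP, 21.1 kcal/mol at ωB97X-D/def2-TZVP and 22.0 kcal/mol at ωB97M-V/def2-TZVP.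

Past the saddle point, the path leads to the isocyanate `O=C=NCc1cccc(C(F)(F)F)c1` and the chloride ion `[Cl-]`. The step has a reaction energy in electronic energy between the minima at the two ends of the path at ωB97M-V/def2-TZVP//B3LYP-D3(BJ)/ma-def2-SVP (with p functions on hydrogen) in a conductor-like polarizable continuum model of water that comes to -35.5 kcal/mol. The calculation also finds a reaction energy in electronic energy between the separate, relaxed molecules of the two sides at ωB97M-V/def2-TZVP//B3LYP-D3(BJ)/ma-def2-SVP (with p functions on hydrogen) in a conductor-like polarizable continuum model of water that comes to -32.1 kcal/mol. The path shows a reaction energy in electronic energy between the minima at the two ends of the path at B3LYP-D3(BJ)/ma-def2-SVP (with p functions on hydrogen) in a conductor-like polarizable continuum model of water that comes to -42.5 kcal/mol. The blind forecast of -32.0 kcal/mol for the reaction energy in electronic energy between the separate, relaxed molecules of the two sides at ωB97M-V/def2-TZVP//B3LYP-D3(BJ)/ma-def2-SVP (with p functions on hydrogen) in a conductor-like polarizable continuum model of water came out 0.1 kcal/mol too high, which counts as a hit.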